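`C[C@@H]1C(=O)C[C@@H](C(C)(C)C)[N:1](CCC[CH2:8][Br:7])[C@@H]1C(C)(C)C`

The forecaster thought first of two atoms: the ring nitrogen N1 and the carbon C8 that carries the bromine. The step as drawn is `C[C@@H]1C(=O)C[C@@H](C(C)(C)C)[N:1](CCC[CH2:8][Br:7])[C@@H]1C(C)(C)C>>C1(=O)[C@@H](C)[C@H]([N+:1]2(CCC[CH2:8]2)[C@@H](C1)C(C)(C)C)C(C)(C)C.[Br-:7]`. The drawing shows a cyclisation in which an amine drives out bromide from its own chain. The reactant has a six-membered ring with a ketone group in it and a tert-butyl group on each of the two carbons beside the nitrogen. The product carries a new five-membered ring. N1-C8 forms and C8-Br7 breaks, and N1 ends up with four carbons and a positive charge.

The forecaster reasoned that a neutral reactant must separate charge in the gas phase, with no surroundings to help. The barrier should therefore be a serious one. The ring closure should also pull N1, C8 and the bromine off a straight line at some cost. The forecaster judged the two tert-butyl groups beside N1 to be the main effect. They should shield the lone pair and make a four-coordinate nitrogen costly. The forecaster concluded that the barrier should stand above that of an unhindered amine.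

The forecaster then turned to the two changing bonds. It reasoned that separating charge would need considerable departure of the bromide, so the carbon-bromine bond should be greatly stretched at the saddle point. The forecaster expected the forming nitrogen-carbon bond to remain fairly long, since the tert-butyl groups should discourage close approach.

A neural network potential named OrbMol v2 gave both geometries and energies. For this step, gas-phase electronic energy is meant, measured from the minimum at the start of the path. The climb comes out as a 36.2 kcal/mol barrier. The blind guess of 29.0 kcal/mol for the barrier lies 7.2 kcal/mol under the calculated value. Beside the barrier stands a reaction energy that comes to 12.1 kcal/mol between the path's two minima, the products lying together as an ion pair. The barrier is that of one initial conformer.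

Now the geometry, with the bond that breaks. The optimised reactant has C8-Br7 of length 1.95 Å at the reactant end. The saddle point shows C8-Br7 measuring 2.58 Å at the saddle point. The guess of 2.60 Å for C8-Br7 is 0.02 Å longer than the calculated value. Bond orders are Wiberg values, from GFN2-xTB. On that count the saddle point has a bond order of 0.49 for C8-Br7 at the saddle.

Next comes the new bond, with N1-C8 of length 1.54 Å at the path's end in the finished ring. At the transition state the two atoms show a bond order of 0.39 for N1-C8 at the saddle point and N1-C8 measuring 1.98 Å in the transition state. The guess of 2.10 Å for N1-C8 is 0.12 Å longer than the calculated value. The potential approximates ωB97M-V with def2-TZVPD. The reaction energy is uphill only because nothing solvates the ions in the gas phase: in a polar solvent such a ring closure runs downhill, to the ammonium salt.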